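Both reactants are drawn as rings: the 3-nitrophenyl member is `O=[N+]([O-])c1cccc([C@H:9]2[CH:6]=[CH:3][CH2:5][S@@:7](=O)[O:8]2)c1` and the isobutyl member is `CC(C)C[C@@H:9]1[CH:6]=[CH:3][CH2:5][S@:7](=O)[O:8]1`. Each ring has six atoms, C9, C6, C3, C5, S7 and O8, with a double bond between C6 and C3 and a second oxygen on S7. C5 is a methylene carbon between C3 and S7, and C9 is bonded to O8, to C6 and to the group that varies. The two reactions as drawn are `O=[N+]([O-])c1cccc([C@H:9]2[CH:6]=[CH:3][CH2:5][S@@:7](=O)[O:8]2)c1>>O=[N+]([O-])c1cccc(/[CH:9]=[CH:6]\[CH:3]=[CH2:5])c1.O=[S:7]=[O:8]` and `CC(C)C[C@@H:9]1[CH:6]=[CH:3][CH2:5][S@:7](=O)[O:8]1>>CC(C)C/[CH:9]=[CH:6]\[CH:3]=[CH2:5].O=[S:7]=[O:8]`. In each, C5-S7 and C9-O8 break, C3-C6 drops to a single bond, and C5-C3, C6-C9 and S7-O8 each rise to a double bond, giving a diene and sulfur dioxide. The one change sits on C9, an atom that loses a bond: it carries the 3-nitrophenyl group in one member and the isobutyl group in the other. The nitro group stands meta to the ring carbon attached to C9.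

From these structures the forecaster expected the comparison to come down to electronic effects on the breaking carbon-oxygen bond and the forming diene. It reasoned that an aryl group on C9 would delocalize whatever charge might build up at that carbon and would extend conjugation in the product. The forecaster judged that the saturated isobutyl chain would give less help to the transition state. The forecaster concluded that the 3-nitrophenyl member would have the lower barrier, and that the meta nitro group would trim the size of the gap.

The level is ωB97M-V/def2-TZVP//B3LYP-D3(BJ)/def2-SVP in the gas phase and the energies are given in electronic energy, unless something else is named; a barrier is counted from the reactant at its lowest located minimum. For the order of the two members, the blind forecast that the 3-nitrophenyl member would have the lower barrier holds: the barrier in electronic energy above the reactant at its lowest located minimum at ωB97M-V/def2-TZVP//B3LYP-D3(BJ)/def2-SVP in the gas phase for the isobutyl member, 28.9 kcal/mol, is higher than that for the 3-nitrophenyl member, 26.8 kcal/mol. The blind forecast of 2.0 kcal/mol for the gap by which the 3-nitrophenyl member would lie below the other, both barriers taken in electronic energy above the reactant at its lowest located minimum at ωB97M-V/def2-TZVP//B3LYP-D3(BJ)/def2-SVP in the gas phase, came out 0.1 kcal/mol too small, which counts as a hit. In the calculation, the barrier in electronic energy above the reactant at its lowest located minimum at ωB97M-V/def2-TZVP//B3LYP-D3(BJ)/def2-SVP in the gas phase of the isobutyl member lies 2.1 kcal/mol above that of the 3-nitrophenyl member.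

The transition states come next, and in both members the reacting atoms form a ring of six atoms on an exo path. Bond orders are Wiberg bond orders in the IAO basis and charges are IAO charges, at B3LYP-D3(BJ)/def2-SVP. The bond on the varied carbon is C9-O8, and the other bond that breaks is C5-S7; the atoms to read beside them are C5, O8 and S7. The two members are about the same in the share of its change in bond order that C5-S7 has made, the share of its change in bond order that C9-O8 has made, the charge on C5, the charge on O8 and the charge on S7, all at the transition state. As for the position on the path, the transition state is central in both members. On C9 itself the 3-nitrophenyl member carries a charge of 0.02 e on C9 at the transition state of the 3-nitrophenyl member, and the isobutyl member carries a charge of 0.04 e on C9 at the transition state of the isobutyl member.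

The step ends with the diene and sulfur dioxide apart, and for that end of the path the reaction energy in electronic energy between the separate, relaxed molecules of the two sides at ωB97M-V/def2-TZVP//B3LYP-D3(BJ)/def2-SVP in the gas phase for the 3-nitrophenyl member, 7.0 kcal/mol, is lower than that for the isobutyl member, 8.4 kcal/mol. Finally, the barrier in electronic energy above the reactant at its lowest located minimum at B3LYP-D3(BJ)/def2-SVP in the gas phase for the 3-nitrophenyl member, 20.3 kcal/mol, and that for the isobutyl member, 21.3 kcal/mol, are about the same.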